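The ring to watch is the one in which the bonds change, and it comes from this reaction: `Clc1cccc([N:5]=[N+:8]=[N-:7])c1.C[C:1](C)=[CH:2]CC#N>>C[C:1]1(C)[N:7]=[N:8][N:5](c2cccc(Cl)c2)[C@@H:2]1CC#N`. As drawn, from left to right, this step is a 1,3-dipolar cycloaddition of an azide to an alkene. At the saddle point the reacting atoms form a ring of five atoms: N5, N8 and N7 of the azide, C1 and C2 of the alkene.

Look at what each partner brings. N5 carries the chlorinated benzene ring, and N7 is the bare end of the chain of three nitrogens. C1 carries two methyl groups, while C2 carries one hydrogen and a methylene group with the cyano group on it. Two bonds form: N5-C2 and N7-C1. C2-C1 drops to a single bond. N5-N8 drops to a single bond.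

The saddle point and the minima on both sides were optimised at B3LYP-D3(BJ)/def2-SVP in gas phase. Every other level here is a single point on those structures. How high is the barrier to this ring closure? How far apart do the numbers for these structures lie from level to level? And what reaction energy goes with each level?

Here the level is B3LYP-D3(BJ)/def2-SVP in the gas phase, energies are told in electronic energy and a barrier is measured from the separated molecules, save where something else is named. The climb to the saddle point comes out as a barrier of 12.9 kcal/mol above the separated molecules, in electronic energy at B3LYP-D3(BJ)/def2-SVP in the gas phase. With a different basis set, the first single point gives a barrier of 11.5 kcal/mol above the separated molecules, in electronic energy at B3LYP-D3(BJ)/6-31G(d)//B3LYP-D3(BJ)/def2-SVP in the gas phase. A second functional on that basis set comes with a barrier of 16.6 kcal/mol above the separated molecules, in electronic energy at M06-2X/6-31G(d)//B3LYP-D3(BJ)/def2-SVP in the gas phase. A third functional brings a barrier of 17.6 kcal/mol above the separated molecules, in electronic energy at ωB97X-D/def2-SVP//B3LYP-D3(BJ)/def2-SVP in the gas phase. The last single point carries a barrier of 22.5 kcal/mol above the separated molecules, in electronic energy at ωB97X-D/def2-TZVP//B3LYP-D3(BJ)/def2-SVP in the gas phase.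

Now the product side of the step. For the level of the geometry, the calculation arrives at a -29.1 kcal/mol reaction energy between the separate, relaxed molecules of the two sides, in electronic energy at B3LYP-D3(BJ)/def2-SVP in the gas phase. The first single point has a -30.4 kcal/mol reaction energy between the separate, relaxed molecules of the two sides, in electronic energy at B3LYP-D3(BJ)/6-31G(d)//B3LYP-D3(BJ)/def2-SVP in the gas phase. The second functional comes with a -36.4 kcal/mol reaction energy between the separate, relaxed molecules of the two sides, in electronic energy at M06-2X/6-31G(d)//B3LYP-D3(BJ)/def2-SVP in the gas phase. The third functional brings a -36.2 kcal/mol reaction energy between the separate, relaxed molecules of the two sides, in electronic energy at ωB97X-D/def2-SVP//B3LYP-D3(BJ)/def2-SVP in the gas phase. The last single point carries a -29.4 kcal/mol reaction energy between the separate, relaxed molecules of the two sides, in electronic energy at ωB97X-D/def2-TZVP//B3LYP-D3(BJ)/def2-SVP in the gas phase.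

Back to the barrier, with each single point set against the level of the geometry, in the same order. For the first of them, from B3LYP-D3(BJ)/def2-SVP to B3LYP-D3(BJ)/6-31G(d)//B3LYP-D3(BJ)/def2-SVP the barrier, counted from the separated molecules, falls by 1.4 kcal/mol; both barriers are in electronic energy in the gas phase. For the second functional, from B3LYP-D3(BJ)/def2-SVP to M06-2X/6-31G(d)//B3LYP-D3(BJ)/def2-SVP the barrier, counted from the separated molecules, rises by 3.7 kcal/mol; both barriers are in electronic energy in the gas phase. For the third functional, from B3LYP-D3(BJ)/def2-SVP to ωB97X-D/def2-SVP//B3LYP-D3(BJ)/def2-SVP the barrier, counted from the separated molecules, rises by 4.7 kcal/mol; both barriers are in electronic energy in the gas phase. For the last single point, from B3LYP-D3(BJ)/def2-SVP to ωB97X-D/def2-TZVP//B3LYP-D3(BJ)/def2-SVP the barrier, counted from the separated molecules, rises by 9.6 kcal/mol; both barriers are in electronic energy in the gas phase.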